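What does "the barrier" of one saddle point mean, when several correct numbers can be quoted for it? The answer starts from the structures. In `[CH:6]#[N+:9][NH-:3]`, C6 carries one hydrogen and a triple bond to the positively charged N9, and N9 is bonded to N3, which carries one hydrogen and the negative charge. C6, N9 and N3 thus form a chain of three atoms with C6 and N3 at its ends. In `[CH2:4]=[O:8]`, C4 carries two hydrogens and a double bond to O8. The product drawn is `[CH:6]1=[N:9][NH:3][CH2:4][O:8]1`. Two bonds form, C6-O8 and N3-C4, and they close a ring of five atoms: C6, N9, N3, C4 and O8. The C6-N9 bond, drawn triple, drops to a double bond, and O8-C4 drops to a single bond. The product carries no formal charges. As drawn, from left to right, this step is a 1,3-dipolar cycloaddition of a nitrile imine to a carbonyl group.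

How high does the saddle point stand? From which zero is that height counted, and how far apart do the possible zeros lie? What happens to the figure when the level or the medium is changed?

Energies are given in electronic energy at ωB97M-V/def2-TZVP//B3LYP-D3(BJ)/def2-SVP in the gas phase, unless something else is named, and a barrier is counted from the separated molecules. The saddle point of this step has a barrier of 4.5 kcal/mol in electronic energy above the separated molecules at ωB97M-V/def2-TZVP//B3LYP-D3(BJ)/def2-SVP in the gas phase. The two partners also form a complex at the reactant end of the path, and this minimum is a second starting point. The same saddle point has a barrier of 9.2 kcal/mol in electronic energy above the complex of the two partners at ωB97M-V/def2-TZVP//B3LYP-D3(BJ)/def2-SVP in the gas phase.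

How far apart do the two zeros lie? Counted from the complex of the two partners the barrier in electronic energy at B3LYP-D3(BJ)/def2-SVP in the gas phase is 5.7 kcal/mol higher than counted from the separated molecules. The depth of the complex is no sharp number here: in a double-zeta basis close partners borrow each other's basis functions, and that lowers both the complex and the transition state by a few kcal/mol against the separated molecules.

Next the structures stay fixed and the method changes. With the saddle point and the minima on both sides kept as optimised at B3LYP-D3(BJ)/def2-SVP, the barrier in electronic energy above the separated molecules in the gas phase comes to 3.2 kcal/mol at B3LYP-D3(BJ)/def2-SVP, 4.8 kcal/mol at B3LYP-D3(BJ)/def2-TZVP, 3.2 kcal/mol at M06-2X/6-31G(d), 2.2 kcal/mol at PBE0-D3(BJ)/def2-SVP and 4.5 kcal/mol at ωB97M-V/def2-TZVP. In the first comparison, in electronic energy in the gas phase, the change from B3LYP-D3(BJ)/def2-SVP to B3LYP-D3(BJ)/def2-TZVP//B3LYP-D3(BJ)/def2-SVP raises the barrier, counted from the separated molecules, by 1.6 kcal/mol. In the second comparison, in electronic energy in the gas phase, the change from B3LYP-D3(BJ)/def2-SVP to M06-2X/6-31G(d)//B3LYP-D3(BJ)/def2-SVP moves the barrier, counted from the separated molecules, by 0.0 kcal/mol, which counts as about the same. In the third comparison, in electronic energy in the gas phase, the change from B3LYP-D3(BJ)/def2-SVP to PBE0-D3(BJ)/def2-SVP//B3LYP-D3(BJ)/def2-SVP moves the barrier, counted from the separated molecules, by 1.0 kcal/mol, which counts as about the same.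

Last comes the medium. Going from the gas phase to a conductor-like polarizable continuum model of acetonitrile at B3LYP-D3(BJ)/def2-SVP, in electronic energy, raises the barrier, counted from the separated molecules, by 1.9 kcal/mol. With the second continuum treatment, going from the gas phase to the SMD (solvation model based on density) continuum model of acetonitrile at B3LYP-D3(BJ)/def2-SVP, in electronic energy, moves the barrier, counted from the separated molecules, by 0.7 kcal/mol, which counts as about the same. With the third, going from the gas phase to the SMD (solvation model based on density) continuum model of toluene at B3LYP-D3(BJ)/def2-SVP, in electronic energy, moves the barrier, counted from the separated molecules, by 0.3 kcal/mol, which counts as about the same.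

Where does the step lead? The step has a reaction energy of -47.9 kcal/mol in electronic energy between the minima at the two ends of the path at B3LYP-D3(BJ)/def2-SVP in the gas phase. The path ends with a reaction energy of -55.2 kcal/mol in electronic energy between the minima at the two ends of the path at ωB97M-V/def2-TZVP//B3LYP-D3(BJ)/def2-SVP in the gas phase.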